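Take the groups on the reacting atoms as you see them drawn, with a phenyl ring on one end of the first molecule and a bromophenyl ring on the inner alkyne carbon of the second: `c1ccc([C:7]#[N+:6][CH2-:5])cc1.Brc1ccc([C:8]#[CH:4])cc1>>Brc1ccc([C:8]2=[CH:4][CH2:5][N:6]=[C:7]2c2ccccc2)cc1`.

The step drawn here, read from left to right, is a 1,3-dipolar cycloaddition of a nitrile ylide to an alkyne.

What is the ylide, `[CH2-:5][N+:6]#[C:7]c1ccccc1`, as drawn? It is a chain of three atoms, C5, N6 and C7, with a triple bond between the nitrogen and the carbon that bears the phenyl ring. C5 is a methylene end with two hydrogens and the formal negative charge. N6, in the middle, carries the formal positive charge and has no substituent of its own. C7 bears the phenyl ring and no hydrogen.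

And the alkyne, `[CH:4]#[C:8]c1ccc(Br)cc1`? C4 is its terminal carbon and bears one hydrogen. C8 bears the aryl ring, which has its bromine para to the triple bond.

Which atoms meet? Two bonds form. C7-C8 is a new bond between the two carbons that bear aryl rings. C5-C4 is a new bond between the methylene end and the terminal alkyne carbon. C8-C4 drops to a double bond, and the carbon-nitrogen triple bond of the ylide becomes a double bond.

What is new in the product, `Brc1ccc([C:8]2=[CH:4][CH2:5][N:6]=[C:7]2c2ccccc2)cc1`? It has a ring of five atoms, and the formal charges are gone. The phenyl and bromophenyl rings stand on neighbouring ring carbons, C7 and C8. C4 bears one hydrogen and C5 bears two.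

The geometries come from B3LYP-D3(BJ)/def2-SVP; the barriers, electronic energies in the gas phase, count from the separated molecules.

The barrier of this step: 7.0 kcal/mol at M06-2X/def2-TZVP; 7.5 kcal/mol at ωB97M-V/def2-TZVP; the move, +0.5 kcal/mol.

Of its class 50 steps are computed alike: for them that move has a median of -0.3 kcal/mol, and eight of ten lie between -0.8 kcal/mol and +0.2 kcal/mol: this step lies over the upper end of that span.

The class's median move, -0.3 kcal/mol, is small: what counts on a next step of this class computed alike is the allowance: the barrier at M06-2X/def2-TZVP with the median added came within 0.5 kcal/mol of the barrier at ωB97M-V/def2-TZVP in eight of ten or more of these steps.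

This step's own sum, 6.7 kcal/mol, misses its barrier at ωB97M-V/def2-TZVP by 0.8 kcal/mol: more than the allowance; without the median added the miss is 0.5 kcal/mol; this step is itself among the 50 steps counted.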